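I start with the drawing. `Cl[C:3]#[N+:9][O-:6]` has a chlorine on C3. C3 is bonded to N9, and N9 carries O6. The two ends open to a new bond are C3 and O6. `O=C(Oc1ccccc1)[CH:7]=[CH2:5]` has its phenyl ester group on C7. C5 is a bare methylene end, double-bonded to C7.

Each molecule offers two ends. I count two ways to pair them. One way: C3-C5 forms and O6-C7 forms. That is the path called substituted carbon at oxygen, `Cl[C:3]#[N+:9][O-:6].O=C(Oc1ccccc1)[CH:7]=[CH2:5]>>O=C(Oc1ccccc1)[C@H:7]1[O:6][N:9]=[C:3](Cl)[CH2:5]1`. The ester-bearing carbon ends up on O6, in `O=C(Oc1ccccc1)[C@@H:7]1[CH2:5][C:3](Cl)=[N:9][O:6]1`. The other way: C3-C7 forms and O6-C5 forms. That is the path called substituted carbon at carbon, `Cl[C:3]#[N+:9][O-:6].O=C(Oc1ccccc1)[CH:7]=[CH2:5]>>O=C(Oc1ccccc1)[C@H:7]1[C:3](Cl)=[N:9][O:6][CH2:5]1`. The ester-bearing carbon ends up on C3, in `O=C(Oc1ccccc1)[C@@H:7]1[CH2:5][O:6][N:9]=[C:3]1Cl`. Either way C5-C7 drops to a single bond, and C3-N9 drops from a triple to a double bond. Both products hold a five-membered ring.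

Which pairing comes with the lower barrier? From these structures one would expect the ester group to withdraw electron density from C5. The forecaster reasoned that C5 would then be the end seeking the donating orbital of the other molecule. It reasoned, mistakenly, that C3 should carry the larger coefficient in that orbital; in a nitrile oxide the oxygen carries it. On that mistaken premise, the forecaster thought that C3 would pair with C5. It argued that C3 next to its chlorine would pay more on the ester-bearing C7 than the slim O6 would. The forecaster judged that both effects would point the same way. The forecaster expected that the substituted carbon at oxygen path would have the lower barrier.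

Energies next. The level is ωB97M-V/def2-TZVP//B3LYP-D3(BJ)/def2-SVP in the gas phase and the energies are given in electronic energy, unless something else is named; a barrier is counted from the separated molecules. The blind forecast that the substituted carbon at oxygen path would have the lower barrier does not hold: the barrier in electronic energy above the separated molecules at ωB97M-V/def2-TZVP//B3LYP-D3(BJ)/def2-SVP in the gas phase on the substituted carbon at oxygen path, 5.2 kcal/mol, and that on the substituted carbon at carbon path, 5.9 kcal/mol, are about the same.

Now I walk each path to its saddle point. In both, the reacting atoms form a ring of five atoms, and the ester carbonyl group is s-cis to the C5-C7 double bond. Bond orders are Wiberg bond orders in the IAO basis, at B3LYP-D3(BJ)/def2-SVP.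

I take the substituted carbon at oxygen path. The optimised structure has C3-C5 at 2.24 Å and O6-C7 at 2.49 Å at the transition state of the substituted carbon at oxygen path. The two forming bonds have made 21% of their change in bond order on average.

I turn to the substituted carbon at carbon path. Here the optimised structure has C3-C7 at 2.31 Å and O6-C5 at 2.26 Å at the transition state of the substituted carbon at carbon path. The two forming bonds have made 25% of their change in bond order on average.

I put the two barriers side by side. The barrier in electronic energy above the separated molecules at ωB97M-V/def2-TZVP//B3LYP-D3(BJ)/def2-SVP in the gas phase of the substituted carbon at carbon path and that of the substituted carbon at oxygen path lie 0.7 kcal/mol apart, which counts as about the same. The substituted carbon at oxygen path and the substituted carbon at carbon path lie too close to name a winner.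

What differs between the saddle points? I ask how evenly the two new bonds grow. The synchronicity at the transition state of the substituted carbon at oxygen path, 0.78, is smaller than that at the transition state of the substituted carbon at carbon path, 0.96. I look closer at the even one. O6-C5 and C3-C7 are about equally far along at the transition state of the substituted carbon at carbon path.

Where on the way do the saddle points stand? The transition state is early in both paths.

I check the two products. The reaction energy in electronic energy between the separate, relaxed molecules of the two sides at ωB97M-V/def2-TZVP//B3LYP-D3(BJ)/def2-SVP in the gas phase on the substituted carbon at oxygen path, -58.1 kcal/mol, and that on the substituted carbon at carbon path, -58.1 kcal/mol, are about the same.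

One more look at the barriers. The barrier in electronic energy above the separated molecules at B3LYP-D3(BJ)/def2-SVP in the gas phase on the substituted carbon at oxygen path, 1.0 kcal/mol, and that on the substituted carbon at carbon path, 2.0 kcal/mol, are about the same.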